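Which bonds have to be made and broken, and between which labelled atoms, in `C[C:6](=O)[N:4](C)/[CH:5]=[N:8]/C(F)(F)F>>C[C:6](=O)[N:8](C(F)(F)F)/[CH:5]=[N:4]/C`?

The step drawn here, read from left to right, is a 1,3-shift of an acyl group between the two nitrogens of an amidine. The bond to make is C6-N8, and the bond to break is C6-N4.

What is C6 in the reactant? It is the carbonyl carbon of the acyl group. It carries a methyl group and a doubly bonded oxygen, and its third neighbour is N4.

What sits at the two nitrogens and at the carbon between them? N4 has three neighbours: C6, a methyl group and C5, which it holds by a single bond. N8 bears a trifluoromethyl group and is joined to C5 by a double bond. C5 carries one hydrogen.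

What is new in the product? N8 now bears the acyl group as well as its trifluoromethyl group, through the new bond C6-N8. C5-N8 drops to a single bond, and N4-C5 rises to a double bond. N4 now has two neighbours, C5 and the methyl carbon.

In this class one molecule passes through the saddle point; its barriers here are measured from the reactant at its lowest located minimum, at B3LYP-D3(BJ)/def2-SVP, gas phase, on that level's own geometries and harmonic frequencies. Zero-point energy is what a molecule's vibrations keep at absolute zero; a barrier takes in its change from starting point to saddle point. This step's barrier goes from 41.7 kcal/mol in electronic energy to 39.5 kcal/mol with zero-point energy: by -2.2 kcal/mol. Among 78 steps of this class the correction runs from -2.1 kcal/mol to -1.4 kcal/mol in four cases of five, with -1.8 kcal/mol as its median; the step told here lies under that range. Taking 1.8 kcal/mol off the electronic barrier of each of these steps gave the one with zero-point energy to within 0.4 kcal/mol in at least four cases in five: the margin to keep. Tried on this step: 41.7 kcal/mol with 1.8 kcal/mol taken off comes to 39.9 kcal/mol; the calculation gives 39.5 kcal/mol: 0.4 kcal/mol off, inside the margin; the margin is the greater distance from the median to an end of the range, so a step past the end nearer the median may still fall inside it.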